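What sits on the atoms that matter in `CO[B:3](OC)[C@@H:7]1[CH:9]=[CH:8][CH:1]=[C:2]1Br`? The ring of this molecule has five carbons. The dimethoxyboryl group stands on C7, the one saturated ring carbon, which also bears a hydrogen. C7 has two ring neighbours. On one side lies C2, which carries the bromine and is double-bonded to C1. On the other side lies C9, which carries a hydrogen and no other group and is double-bonded to C8.

Where can the boron go from C7? Either neighbour can receive it, and the bond B3-C7 breaks on both paths. The first path to look at is the shift away from the group, drawn as `CO[B:3](OC)[C@@H:7]1[CH:9]=[CH:8][CH:1]=[C:2]1Br>>CO[B:3](OC)[C@H:9]1[CH:7]=[C:2](Br)[CH:1]=[CH:8]1`. Here B3-C9 forms. C7-C2 and C8-C1 each rise to a double bond, while C9-C8 and C1-C2 each drop to a single bond. The bromine stays on a doubly bonded ring carbon, now C2 with C7 as its partner. The rival is the shift onto the substituted carbon, drawn as `CO[B:3](OC)[C@@H:7]1[CH:9]=[CH:8][CH:1]=[C:2]1Br>>CO[B:3](OC)[C@:2]1(Br)[CH:7]=[CH:9][CH:8]=[CH:1]1`. Here B3-C2 forms, and C2 ends up holding both boron and bromine. C7-C9 and C1-C8 each rise to a double bond, while C2-C1 and C8-C9 each drop to a single bond.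

What would one expect from these structures alone? The forecaster pictured each shift as a mild electrophilic attack by boron at the receiving carbon. It reasoned that a halogen pulls density out of the carbon it sits on, which would leave C2 the poorer partner for boron. The forecaster argued that landing on C2 would give up the conjugation of bromine with the diene. It expected the transition state to inherit part of that loss. The forecaster expected that the shift away from the group would have the lower barrier, and it guessed a definite size for the gap.

The level is ωB97M-V/def2-TZVP//B3LYP-D3(BJ)/def2-SVP in the gas phase, the energies are given in electronic energy and a barrier is counted from the reactant at its lowest located minimum, unless something else is named. On the order of the two barriers, the blind forecast that the shift away from the group path would have the lower barrier holds: the barrier in electronic energy above the reactant at its lowest located minimum at ωB97M-V/def2-TZVP//B3LYP-D3(BJ)/def2-SVP in the gas phase on the shift onto the substituted carbon path, 19.9 kcal/mol, is higher than that on the shift away from the group path, 14.5 kcal/mol. The blind forecast of 4.0 kcal/mol for the gap by which the shift away from the group path would lie below the other, both barriers taken in electronic energy above the reactant at its lowest located minimum at ωB97M-V/def2-TZVP//B3LYP-D3(BJ)/def2-SVP in the gas phase, came out 1.4 kcal/mol too small, which counts as a hit.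

What do the two saddle points look like at the bonds to boron? By bond order is meant the Wiberg bond order in the IAO basis, at B3LYP-D3(BJ)/def2-SVP. The transition state is central in both paths. Around boron in the one, B3-C9 at the transition state of the shift away from the group path, 1.81 Å, and B3-C7, 1.80 Å, are about the same. Around boron in the other, B3-C2 at the transition state of the shift onto the substituted carbon path, 1.84 Å, and B3-C7, 1.84 Å, are about the same, and B3-C2 and B3-C7 are about equally far along at the transition state of the shift onto the substituted carbon path.

With both saddle points described, the two paths can be set against each other. The shift away from the group path is favoured over the shift onto the substituted carbon path, of the paths computed. In the calculation, the barrier in electronic energy above the reactant at its lowest located minimum at ωB97M-V/def2-TZVP//B3LYP-D3(BJ)/def2-SVP in the gas phase of the shift away from the group path lies 5.4 kcal/mol below that of the shift onto the substituted carbon path.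

Where do the two transition states agree, and where do they part? The two paths are about the same in the mean share of their change in bond order that the two forming and breaking bonds have made and the synchronicity, all at the transition state. The bond that breaks on both paths allows a direct comparison: B3-C7 at the transition state of the shift away from the group path, 1.80 Å, is shorter than that bond at the transition state of the shift onto the substituted carbon path, 1.84 Å.

Next come the two products, `COB(OC)[C@@H]1C=CC(Br)=C1`, with the bromine on a doubly bonded carbon, and `COB(OC)C1(Br)C=CC=C1`, with boron and bromine on one ring carbon. The reaction energy in electronic energy between the reactant and the product, each at its lowest located minimum at ωB97M-V/def2-TZVP//B3LYP-D3(BJ)/def2-SVP in the gas phase on the shift onto the substituted carbon path, 2.0 kcal/mol, is higher than that on the shift away from the group path, -1.0 kcal/mol.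

A second pair of barriers belongs beside these figures: the barrier in electronic energy above the reactant at its lowest located minimum at B3LYP-D3(BJ)/def2-SVP in the gas phase on the shift onto the substituted carbon path, 19.8 kcal/mol, is higher than that on the shift away from the group path, 14.8 kcal/mol.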